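One bond has to be broken and none has to be made in `CC(=O)[N:3]1[CH2:2][CH:5]=[C:9]1CC(C)C>>CC(=O)/[N:3]=[C:9](\CC(C)C)[CH:5]=[CH2:2]`: N3-C2 breaks. As drawn, from left to right, this step is a ring opening of N-acyl-2-azetines to N-acyl-1-azadienes.

The reactant holds a four-membered ring, with an acetyl group on its nitrogen and an isobutyl group on one carbon of its double bond. Reading round the ring, N3 is bonded to C2, C2 to C5, C5 to C9, and C9 back to N3. C2 is the methylene carbon of the ring, C5 carries one hydrogen, and C9-C5 is the bond drawn double. N3 is joined to three atoms in the reactant: the acetyl carbon, C2 and C9. In the product it is joined to the acetyl carbon and C9 alone. C2 is bonded to N3 and C5 in the reactant and to C5 alone in the product. The ring is gone once N3-C2 is broken, so N3 and C2 become the two ends of an open chain. The drawing keeps the acetyl group on N3 and the isobutyl group on C9.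

The drawn product also redistributes the double bonds along that chain. N3-C9 rises to a double bond, C9-C5 drops to a single bond, and C5-C2 rises to a double bond.

For the path, the level is B3LYP-D3(BJ)/def2-SVP in the gas phase, the energies are given in electronic energy and a barrier is counted from the minimum at the reactant end of the path, unless something else is named. For the bonds, bond orders are Wiberg bond orders in the IAO basis. The path has a single stage. The bond to follow is N3-C2, the one drawn as broken.

What length and energy belong to N3-C2 on the way up? At 28% of the stretch of the path in which the bonds change, the electronic energy at B3LYP-D3(BJ)/def2-SVP in the gas phase is 25.4 kcal/mol above the minimum at the reactant end of the path, with N3-C2 at 1.83 Å (bond order 0.83).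

Where does the transition state lie? The transition state comes at 56% of the stretch of the path in which the bonds change.

How far has the breaking bond changed at that transition state? At the transition state the breaking bond stands at 47% of its change in bond order; under 40% counts as early and over 60% as late, so it is central; the per cent of the stretch measures something else, the place on the way.

How high does the energy stand there? The calculation gives a barrier of 35.4 kcal/mol above the minimum at the reactant end of the path, in electronic energy at B3LYP-D3(BJ)/def2-SVP in the gas phase. Beside it stands a barrier of 37.7 kcal/mol above the minimum at the reactant end of the path, in electronic energy at ωB97M-V/def2-TZVP//B3LYP-D3(BJ)/def2-SVP in the gas phase.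

Where along the stretch does N3-C2 reach the middle of its change? N3-C2 has made half of its change by 58% of the stretch of the path in which the bonds change.

What is left of N3-C2 on the other side of the transition state? At 73% of the stretch of the path in which the bonds change, the electronic energy at B3LYP-D3(BJ)/def2-SVP in the gas phase is 31.9 kcal/mol above the minimum at the reactant end of the path, with N3-C2 at 2.17 Å (bond order 0.33).

From the point at 73% of that stretch the energy has 40.5 kcal/mol yet to fall to the minimum at the product end of the path. The step has a reaction energy of -8.6 kcal/mol between the minima at the two ends of the path, in electronic energy at B3LYP-D3(BJ)/def2-SVP in the gas phase.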